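In the step `F[B-:8](F)([CH2:3][CH:4]=[CH2:7])[N+:6](Cc1ccccc1Cl)=[CH2:1]>>F[B:8](F)[N:6](Cc1ccccc1Cl)[CH2:1][CH2:7][CH:4]=[CH2:3]`, the bond C7-C1 has to be made and the bond C3-B8 has to be broken. As drawn, from left to right, this step is a transfer of the allyl group from boron to the imine carbon within the adduct of an allylborane with an imine, over a ring of six, giving an aminoborane.

In the drawn reactant, boron B8 carries two fluorine atoms, N6 and the allyl group through C3, and it bears the formal negative charge. N6 bears the formal positive charge, is double-bonded to the methylene carbon C1 and carries the ortho-chlorobenzyl group. The allyl chain runs from C3 through C4 to the terminal carbon C7, and its double bond lies between C4 and C7. In the same step, C7-C4 drops to a single bond, C4-C3 rises to a double bond and N6-C1 drops to a single bond. Neither B8 nor N6 carries a formal charge in the drawn product, where a chain runs from N6 through C1, C7 and C4 and ends in the double bond to C3.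

At the saddle point, the reacting atoms C1, N6, B8, C3, C4 and C7 form a ring of six atoms, in a boat. The saddle point and the minima on both sides were optimised at B3LYP-D3(BJ)/def2-SVP, and every other level here is a single-point energy on those geometries. How high is the barrier of this step? How far does that number differ from level to level, and what is the reaction energy at each of them?

For the energies, here the level is B3LYP-D3(BJ)/def2-SVP in the gas phase, energies are told in electronic energy and a barrier is measured from the reactant at its lowest located minimum, save where something else is named. With the basis set alone replaced, in electronic energy in the gas phase, the change from B3LYP-D3(BJ)/def2-SVP to B3LYP-D3(BJ)/6-31G(d)//B3LYP-D3(BJ)/def2-SVP moves the barrier, counted from the reactant at its lowest located minimum, by 0.2 kcal/mol: the two values count as about the same. With the functional alone replaced, in electronic energy in the gas phase, the change from B3LYP-D3(BJ)/def2-SVP to PBE0-D3(BJ)/def2-SVP//B3LYP-D3(BJ)/def2-SVP lowers the barrier, counted from the reactant at its lowest located minimum, by 1.3 kcal/mol. Where functional and basis set are both replaced, in electronic energy in the gas phase, the change from B3LYP-D3(BJ)/def2-SVP to M06-2X/6-311+G(d,p)//B3LYP-D3(BJ)/def2-SVP raises the barrier, counted from the reactant at its lowest located minimum, by 3.1 kcal/mol. Keeping that basis set with another functional, in electronic energy in the gas phase, the change from B3LYP-D3(BJ)/def2-SVP to ωB97X-D/6-311+G(d,p)//B3LYP-D3(BJ)/def2-SVP raises the barrier, counted from the reactant at its lowest located minimum, by 4.2 kcal/mol. For the remaining level, where functional and basis set are again both replaced, in electronic energy in the gas phase, the change from B3LYP-D3(BJ)/def2-SVP to ωB97M-V/def2-TZVP//B3LYP-D3(BJ)/def2-SVP raises the barrier, counted from the reactant at its lowest located minimum, by 4.2 kcal/mol.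

Now the barriers themselves, in the same sequence. The computed series opens with a barrier of 11.3 kcal/mol in electronic energy above the reactant at its lowest located minimum at B3LYP-D3(BJ)/def2-SVP in the gas phase. Replacing the basis set alone gives a barrier of 11.5 kcal/mol in electronic energy above the reactant at its lowest located minimum at B3LYP-D3(BJ)/6-31G(d)//B3LYP-D3(BJ)/def2-SVP in the gas phase. Replacing the functional alone gives a barrier of 10.0 kcal/mol in electronic energy above the reactant at its lowest located minimum at PBE0-D3(BJ)/def2-SVP//B3LYP-D3(BJ)/def2-SVP in the gas phase. Next stands a barrier of 14.4 kcal/mol in electronic energy above the reactant at its lowest located minimum at M06-2X/6-311+G(d,p)//B3LYP-D3(BJ)/def2-SVP in the gas phase. The level with the same basis set and another functional yields a barrier of 15.5 kcal/mol in electronic energy above the reactant at its lowest located minimum at ωB97X-D/6-311+G(d,p)//B3LYP-D3(BJ)/def2-SVP in the gas phase. The series closes with a barrier of 15.5 kcal/mol in electronic energy above the reactant at its lowest located minimum at ωB97M-V/def2-TZVP//B3LYP-D3(BJ)/def2-SVP in the gas phase.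

The other end of the path remains, taken through the levels once again. The step has a -24.7 kcal/mol reaction energy in electronic energy between the reactant and the product, each at its lowest located minimum at B3LYP-D3(BJ)/def2-SVP in the gas phase. Its companion with the replaced basis set is a -24.9 kcal/mol reaction energy in electronic energy between the reactant and the product, each at its lowest located minimum at B3LYP-D3(BJ)/6-31G(d)//B3LYP-D3(BJ)/def2-SVP in the gas phase. With the replaced functional, the calculation arrives at a -26.1 kcal/mol reaction energy in electronic energy between the reactant and the product, each at its lowest located minimum at PBE0-D3(BJ)/def2-SVP//B3LYP-D3(BJ)/def2-SVP in the gas phase. Then comes a -23.6 kcal/mol reaction energy in electronic energy between the reactant and the product, each at its lowest located minimum at M06-2X/6-311+G(d,p)//B3LYP-D3(BJ)/def2-SVP in the gas phase. The next entry is a -24.1 kcal/mol reaction energy in electronic energy between the reactant and the product, each at its lowest located minimum at ωB97X-D/6-311+G(d,p)//B3LYP-D3(BJ)/def2-SVP in the gas phase. The series ends with a -23.8 kcal/mol reaction energy in electronic energy between the reactant and the product, each at its lowest located minimum at ωB97M-V/def2-TZVP//B3LYP-D3(BJ)/def2-SVP in the gas phase.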